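`C[S@@:3](=[O:4])[CH2:1][CH2:6]CC#N`

Which molecules stand on the two sides of this step, and which bonds between the named atoms are new or gone? Sulfur S3 bears a methyl group, the oxygen O4 and the methylene carbon C1; C1 is joined to the methylene carbon C6, which bears H6 and a cyanomethyl group. The step as drawn is `C[S@@:3](=[O:4])[CH2:1][CH2:6]CC#N>>C[S:3][OH:4].N#CC[CH:6]=[CH2:1]`. The step drawn here, read from left to right, is a sulfoxide syn elimination. On the left stands one molecule, the sulfoxide `C[S@@:3](=[O:4])[CH2:1][CH2:6]CC#N`, with a fixed configuration drawn at S3. On the right stand two molecules: the sulfenic acid `C[S:3][OH:4]`, with the former H6 on O4, and the unsaturated nitrile `[CH2:1]=[CH:6]CC#N`. H6 passes from C6 to O4: H6-O4 forms and H6-C6 breaks. C1-S3 breaks in the same step, and this parts the two product molecules. S3-O4 drops to a single bond, C6-C1 rises to a double bond, and C1 ends as a terminal methylene. The comparison is of electronic energies in the gas phase; one set of geometries, optimised at B3LYP-D3(BJ)/def2-SVP, serves both levels; each reaction energy is taken between the separate, relaxed molecules of the two sides. At B3LYP/def2-SVP this step's reaction energy is 7.4 kcal/mol; at B3LYP-D3(BJ)/def2-SVP it is 12.9 kcal/mol, a shift of +5.5 kcal/mol. Over 87 counted steps of this class, the same change of level shifts the reaction energy by +7.5 kcal/mol in the median, by +6.2 kcal/mol to +11.4 kcal/mol in eight of ten; among those counted, this step lies under that span. Given a further step of the class, the reaction energy at B3LYP-D3(BJ)/def2-SVP is estimated as the one at B3LYP/def2-SVP plus 7.5 kcal/mol, give or take 3.9 kcal/mol (how far that span reaches from its median); the margin is on the shift between the two levels alone, not on how accurate either level is. For this step the rule yields 7.4 kcal/mol plus 7.5 kcal/mol, that is 14.9 kcal/mol, against 12.9 kcal/mol at B3LYP-D3(BJ)/def2-SVP; the two values lie 2.0 kcal/mol apart, inside the margin; since the margin is the span's longer side, a step beyond the end nearer the median can still lie inside it.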